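`CC(C)O[C@@H:5]1[C:9](C)=[CH:3][S:8]1>>CC(C)O/[CH:5]=[C:9](\C)[CH:3]=[S:8]`

`C[C:9]1=[CH:3][S:8][C@@H:5]1Cl>>C/[C:9]([CH:3]=[S:8])=[CH:5]\Cl`

The two reactions drawn here belong to one class: read from left to right, each is a four-electron ring opening of a 2H-thiete.

What stays the same in both reactions is the ring and the way it opens. Each reactant is a four-membered ring of three carbons and one sulfur, with one double bond in the ring. In the isopropoxy member and the chloro member alike, S8-C5 breaks, and no new bond between atoms forms. S8-C3 rises to a double bond, C9-C5 rises to a double bond, and C3-C9 drops to a single bond. C9 bears a methyl group in reactant and product. The one group that is changed stands on C5: an isopropoxy group, joined through its oxygen, in the isopropoxy member, and a chlorine atom in the chloro member. C5 is an end of the bond that breaks, so the group sits directly on a reacting atom. Each product is an open-chain thioaldehyde, with its sulfur at one end of the chain and the changed group at the other.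

No structure is optimised anew for either level: the geometries are those of B3LYP-D3(BJ)/def2-SVP; the zero of both barriers is the reactant at its lowest located minimum; all barriers here are electronic energies in the gas phase; no lower barrier is named where the two lie within 1.0 kcal/mol.

At B3LYP-D3(BJ)/def2-SVP, the isopropoxy member has a barrier of 8.8 kcal/mol and the chloro member one of 18.2 kcal/mol; between the two lies a gap of 9.4 kcal/mol, the isopropoxy member being the lower.

For the isopropoxy member the barrier at B3LYP-D3(BJ)/def2-TZVP is 9.1 kcal/mol, for the chloro member it is 18.9 kcal/mol, a gap of 9.8 kcal/mol with the isopropoxy member as the lower.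

The change from B3LYP-D3(BJ)/def2-SVP to B3LYP-D3(BJ)/def2-TZVP moves the isopropoxy member's barrier by +0.3 kcal/mol and the chloro member's by +0.7 kcal/mol; the chloro member's barrier less the isopropoxy member's makes a gap of +9.4 kcal/mol before the change and of +9.8 kcal/mol after, a move of 0.4 kcal/mol.

Across 54 counted pairs of 45 reactions in this class, 0.3 kcal/mol is the median size of a barrier's move and 0.3 kcal/mol that of a gap's; eight of ten gaps move by 0.6 kcal/mol or less; among the 37 pairs with a called gap at B3LYP-D3(BJ)/def2-SVP the order is the same at B3LYP-D3(BJ)/def2-TZVP for 34, the other way round for none and too close to call for 3; this pair is one of those counted.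

When a further pair of the class is taken up, what the gap is at B3LYP-D3(BJ)/def2-SVP serves as the estimate at B3LYP-D3(BJ)/def2-TZVP, and 0.6 kcal/mol is what eight of ten keep within; a single barrier moves no further here than a gap: 0.3 kcal/mol in the median against 0.3 kcal/mol; the 0.6 kcal/mol comes from the spread of the gaps' moves and holds nothing of the error of either level.

This pair's gap moves by 0.4 kcal/mol, within the 0.6 kcal/mol that eight of ten keep; the order of the two holds, with the isopropoxy member the lower at B3LYP-D3(BJ)/def2-SVP as at B3LYP-D3(BJ)/def2-TZVP.

How often such an estimate holds was counted on some computed cases of the class; for further cases it may hold less often.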